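Start with what the forecaster could see, and what it could not. It saw the structures, the bonds that change, the level, the medium and what was being asked. It saw no number from the calculation. You get the same drawing: `CC[C:2]#[N+:3][N-:9]C.FC[C:5]#[CH:6]>>CC[c:2]1[n:3][n:9](C)[c:5](CF)[cH:6]1`. As drawn, from left to right, this step is a 1,3-dipolar cycloaddition of a nitrile imine to an alkyne. Partner A is `CC[C:2]#[N+:3][N-:9]C`, which bears C2, N3 and N9, and partner B is `[CH:6]#[C:5]CF`, which bears C5 and C6.

Read the labels with me. C2 carries an ethyl group and is joined to N3. N3 is joined to N9, and N9 carries a methyl group. Formally, N3 bears the positive charge and N9 the negative one. In partner B, C5 carries the fluoromethyl group and C6 is the terminal carbon of the triple bond. Two bonds form, C2-C6 and N9-C5, so the two ends of partner A close onto the triple bond and a five-membered ring results.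

What would somebody with only this drawing say? The forecaster reasoned that partner A would be a reactive dipole. It reasoned that bending the ends of that dipole toward the alkyne would cost little. From those two thoughts the forecaster guessed a figure for the barrier above the complex of the partners. The forecaster reasoned that C2 would be the more nucleophilic end of the dipole. It expected C2-C6 to be the shorter of the two forming bonds at the transition state. It reasoned that N9-C5 would stay longer at the carbon that carries the fluoromethyl group. The forecaster reasoned that the large release of energy on forming the ring would place the transition state early. It expected both forming bonds to be still long there compared with their final values.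

Now to the calculation. It locates a saddle point with a single imaginary frequency of 312i cm-1, and along the path the bonds change in one stage. In that mode, C2-C6 makes up 77% of the stretching of the two forming bonds in the imaginary mode, and N9-C5 makes up 23% of the stretching of the two forming bonds in the imaginary mode.

Next, the energies: here the level is B3LYP-D3(BJ)/def2-TZVP//B3LYP-D3(BJ)/def2-SVP in the gas phase, energies are told in electronic energy and a barrier is measured from the complex of the two partners, save where something else is named. How much energy does the whole step release? The calculation arrives at a -98.6 kcal/mol reaction energy at B3LYP-D3(BJ)/def2-TZVP//B3LYP-D3(BJ)/def2-SVP in the gas phase, in electronic energy, between the minima at the two ends of the path. And how high is the pass on the way there? The climb comes out as a barrier of 7.5 kcal/mol at B3LYP-D3(BJ)/def2-TZVP//B3LYP-D3(BJ)/def2-SVP in the gas phase, in electronic energy, above the complex of the two partners. The blind forecast of 12.0 kcal/mol for the barrier in electronic energy above the complex of the two partners at B3LYP-D3(BJ)/def2-TZVP//B3LYP-D3(BJ)/def2-SVP in the gas phase turned out 4.5 kcal/mol too high.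

What does it cost to bend the partners into shape? The electronic distortion energy of partner B at B3LYP-D3(BJ)/def2-SVP in the gas phase, 4.1 kcal/mol, is smaller than that of partner A, 8.7 kcal/mol. Against that cost stands an electronic interaction energy of -12.3 kcal/mol between the two distorted partners at the transition state at B3LYP-D3(BJ)/def2-SVP in the gas phase.

Which pair of frontier orbitals sits closer? The gap from the HOMO of partner A to the LUMO of partner B at B3LYP-D3(BJ)/def2-SVP, 5.8 eV, is smaller than the gap from the HOMO of partner B to the LUMO of partner A at B3LYP-D3(BJ)/def2-SVP, 7.5 eV. A word on terms will help you with what comes next: by bond order is meant the Wiberg bond order in the IAO basis, by charge the IAO charge, at B3LYP-D3(BJ)/def2-SVP. Which way does charge go? In the calculation, partner A has given up 0.08 e of charge at the transition state, and partner B has taken up 0.08 e of charge at the transition state.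

Now look at the geometry of the two forming bonds. The optimised structure has a C2-C6 distance of 2.30 Å at the transition state. The forecast of 2.20 Å for C2-C6 turned out 0.10 Å too short, which counts as a hit. For the other forming bond, the structure has an N9-C5 distance of 2.53 Å. The forecast of 2.50 Å for N9-C5 turned out 0.03 Å too short, which counts as a hit. For scale, the product has a C2-C6 distance of 1.42 Å at the product end of the path and an N9-C5 distance of 1.36 Å.

How far have the bonds come? The electron count between the atoms gives C2-C6 with a bond order of 0.22 at the transition state and N9-C5 with a bond order of 0.15. Among the bonds already present in the partners, the structure has N3-N9 with a bond order of 1.45, C2-N3 with a bond order of 2.10 and C6-C5 with a bond order of 2.65. Put as progress, C2-C6 stands at 17% of its change in bond order, and N9-C5 stands at 12% of its change in bond order. The two forming bonds have made 14% of their change in bond order on average. The blind forecast that the transition state would be early holds: this is an early transition state.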